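`C[C:8](=O)[N:2](O)[C:9](=O)[OH:7]`

Note to self: start with the ring of atoms in which the bonds change. At the saddle point C8, N2, C9 and O7 make a ring of four, in this step: `C[C:8](=O)[N:2](O)[C:9](=O)[OH:7]>>C[C:8](=O)[OH:7].O=[C:9]=[N:2]O`. A carbon-oxygen bond forms, a carbon-nitrogen bond breaks, a carbon-oxygen bond breaks and a carbon-nitrogen single bond becomes a double bond: this step and the other members of its class, steps that start from one molecule, taken from two public data sets and computed anew, share this pattern of bonds. Of a structure only the changing bonds, and which of them have an atom in common, decide on membership; 10 non-hydrogen atoms is the largest member's size.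

The reactant, `C[C:8](=O)[N:2](O)[C:9](=O)[OH:7]`, is one molecule with three groups on N2: an acetyl group through C8, a hydroxyl group, and a carboxyl group through C9. C8 carries a methyl group and a carbonyl oxygen besides N2. C9 carries a carbonyl oxygen and the hydroxyl oxygen O7 besides N2, and O7 bears the hydrogen of the carboxyl group. In the same step C8-O7 forms, N2-C8 breaks, C9-O7 breaks and N2-C9 rises to a double bond. Two molecules are the products. Acetic acid, `C[C:8](=O)[OH:7]`, has C8 bearing O7 where N2 stood. The other product, `O=[C:9]=[N:2]O`, has C9 bearing two double bonds, one to N2 and one to its carbonyl oxygen.

B3LYP-D3(BJ)/def2-SVP, gas phase, for energies, geometries and harmonic frequencies alike; in this class one molecule passes through the saddle point, and both barriers count from the minimum at the reactant end of the path. The energy that vibrations keep at absolute zero, the zero-point energy, differs between starting point and saddle point: that difference is added to the electronic barrier. A correction of -2.5 kcal/mol leads from this step's barrier of 62.1 kcal/mol in electronic energy to 59.6 kcal/mol with zero-point energy. 134 steps counted for the class: a median correction of -3.2 kcal/mol, four in five between -4.0 kcal/mol and -2.3 kcal/mol; this step's correction lies inside that range. To estimate a further step of this class, take 3.2 kcal/mol off its electronic barrier and expect to be within 0.9 kcal/mol, as for at least four in five counted steps. For this step the median correction gives 58.9 kcal/mol, the computed barrier 59.6 kcal/mol: a gap of 0.7 kcal/mol, inside the margin.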